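What happens when the acetyl group of `C[C:2](=O)[C@:3]1(C)[CH:1]=[CH:5][C:6](c2ncco2)=[CH:8]1` shifts along its five-membered ring, and how do the two possible shifts compare?

The ring holds the atoms C3, C1, C5, C6 and C8. C3 is the quaternary ring carbon: it bears a methyl group and the acetyl group, the latter bonded through its carbonyl carbon C2. The two ring neighbours of C3 are C1 and C8, and each of them bears one hydrogen. C6 bears the oxazolyl group and is bonded to C8 and C5. C1 has no bond to C6; it is bonded to C5. As drawn, the ring double bonds are C1-C5 and C6-C8.

The acetyl group can move from C3 onto either neighbour, and that is the fork. The shift towards the group is drawn as `C[C:2](=O)[C@:3]1(C)[CH:1]=[CH:5][C:6](c2ncco2)=[CH:8]1>>C[C:2](=O)[C@@H:8]1[C:3](C)=[CH:1][CH:5]=[C:6]1c1ncco1`. Here C2-C8 forms and C2-C3 breaks. C3-C1 rises to a double bond and C6-C5 rises to a double bond, while C8-C6 drops to a single bond and C5-C1 drops to a single bond. The product, `C[C:2](=O)[C@@H:8]1[C:3](C)=[CH:1][CH:5]=[C:6]1c1ncco1`, has the acetyl group on C8, directly next to the carbon bearing the oxazolyl group.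

The shift to the remote carbon is drawn as `C[C:2](=O)[C@:3]1(C)[CH:1]=[CH:5][C:6](c2ncco2)=[CH:8]1>>C[C:2](=O)[C@H:1]1[C:3](C)=[CH:8][C:6](c2ncco2)=[CH:5]1`. Here C2-C1 forms and C2-C3 breaks. C3-C8 rises to a double bond and C5-C6 rises to a double bond, while C1-C5 drops to a single bond and C6-C8 drops to a single bond. The product, `C[C:2](=O)[C@@H:1]1[CH:5]=[C:6](c2ncco2)[CH:8]=[C:3]1C`, has the acetyl group on C1, and C3, still bearing its methyl group, is joined to C8 by a double bond.

The forecaster pictured the five ring carbons as a delocalised chain bridged by the acyl carbon in the transition state. It reasoned that the acyl carbon would carry partial positive charge and that the ring would hold the compensating electron density. The forecaster thought that this density would gather on the two ends and the central atom of the chain. The forecaster argued that C6 would be that central atom on the way to C1, and that the oxazolyl group could delocalise the density there. The forecaster reasoned that C6 would be a nodal position on the way to C8, and that the group would offer little help there. It judged that delivery to C8 would bring the acetyl group close to the oxazolyl group on the adjacent carbon. The forecaster expected that the shift to the remote carbon would have the lower barrier.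

Energies are given in electronic energy at ωB97M-V/def2-TZVP//B3LYP-D3(BJ)/def2-SVP in the gas phase and a barrier is counted from the reactant at its lowest located minimum, unless something else is named. The blind forecast that the shift to the remote carbon path would have the lower barrier does not hold: the barrier in electronic energy above the reactant at its lowest located minimum at ωB97M-V/def2-TZVP//B3LYP-D3(BJ)/def2-SVP in the gas phase on the shift towards the group path, 20.9 kcal/mol, and that on the shift to the remote carbon path, 21.8 kcal/mol, are about the same.

Now to the geometry of the two transition states, where the bonds to C2 are the ones to read. C2-C8 at the transition state of the shift towards the group path, 1.93 Å, and C2-C3, 1.93 Å, are about the same. C2-C1 at the transition state of the shift to the remote carbon path, 1.94 Å, and C2-C3, 1.95 Å, are about the same.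

For the progress of the changing bonds, bond orders are Wiberg bond orders in the IAO basis, at B3LYP-D3(BJ)/def2-SVP. The two paths are about the same in the C2-C3 distance, the mean share of their change in bond order that the two forming and breaking bonds have made and the synchronicity, all at the transition state, and the transition state is central in both paths.

Back to the energy gap between the two paths: the barrier in electronic energy above the reactant at its lowest located minimum at ωB97M-V/def2-TZVP//B3LYP-D3(BJ)/def2-SVP in the gas phase of the shift to the remote carbon path and that of the shift towards the group path lie 0.9 kcal/mol apart, which counts as about the same. The shift towards the group path and the shift to the remote carbon path lie too close to name a winner.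

Turning from the transition states to the products, the reaction energy in electronic energy between the reactant and the product, each at its lowest located minimum at ωB97M-V/def2-TZVP//B3LYP-D3(BJ)/def2-SVP in the gas phase on the shift towards the group path, -4.4 kcal/mol, is lower than that on the shift to the remote carbon path, -1.6 kcal/mol. Finally, at the level of the geometries, the barrier in electronic energy above the reactant at its lowest located minimum at B3LYP-D3(BJ)/def2-SVP in the gas phase on the shift to the remote carbon path, 19.0 kcal/mol, is higher than that on the shift towards the group path, 17.8 kcal/mol.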